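`CC(=O)N1[CH2:6][CH:3]=[C:1](c2cccc(C(F)(F)F)c2)[CH2:4]1`

Take the drawing first and trust nothing else. An acetyl group sits on the ring nitrogen, and that nitrogen is joined to both C6 and C4, each carrying one of the hydrogens that leave: H6 on C6, H4 on C4. C1, next to C4, bears an aryl ring with a trifluoromethyl group, C3, next to C6, bears a hydrogen, and C3 and C1 share the double bond of the ring. The reaction as drawn is `CC(=O)N1[CH2:6][CH:3]=[C:1](c2cccc(C(F)(F)F)c2)[CH2:4]1>>CC(=O)n1[cH:6][cH:3][c:1](-c2cccc(C(F)(F)F)c2)[cH:4]1.[H][H]`. The step drawn here, read from left to right, is a loss of dihydrogen from a five-membered ring (a 1,4-elimination across the ring). H6-C6 and C4-H4 break, and H6-H4 forms. As drawn, C3-C1 drops to a single bond, while C6-C3 and C1-C4 rise to double bonds.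

The forecaster reasoned that the barrier would be governed by the cost of breaking two carbon-hydrogen bonds while the bond between the hydrogens would be only partly formed. The forecaster judged the step strongly endothermic, so the transition state should lie late. The forecaster expected the aryl group on C1 to polarise C4-H4, and it guessed that C4-H4 would change before H6-H4. The forecaster expected one transition state and a single stage.

Before any number is trusted, its terms: unless the sentence names something else, read every energy as electronic energy at B3LYP-D3(BJ)/def2-SVP in the gas phase and every barrier as measured from the minimum at the reactant end of the path. Likewise, bond orders are Wiberg bond orders in the IAO basis.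

How close are H6 and H4, and how firmly do C6 and C4 hold them? The point at 1% of the stretch of the path in which the bonds change has an electronic energy at B3LYP-D3(BJ)/def2-SVP in the gas phase of 28.8 kcal/mol above the minimum at the reactant end of the path, with 1.68 Å for H6-H4 (bond order 0.04), 1.18 Å for H6-C6 (0.86), 1.17 Å for C4-H4 (0.87).

Where, then, does the transition state lie? The transition state lies at 37% of the stretch of the path in which the bonds change. The blind forecast that the transition state would be late does not hold: the three forming and breaking bonds have made 46% of their change in bond order at the transition state, on average: by that measure (under 40% early, over 60% late) it is central; where it lies on the way, in per cent of the stretch, is another measure.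

How high is it? The calculation reports a 60.6 kcal/mol barrier above the minimum at the reactant end of the path, in electronic energy at ωB97M-V/def2-TZVP//B3LYP-D3(BJ)/def2-SVP in the gas phase. The path itself has a 58.0 kcal/mol barrier above the minimum at the reactant end of the path, in electronic energy at B3LYP-D3(BJ)/def2-SVP in the gas phase. The blind forecast of 68.0 kcal/mol for the barrier in electronic energy above the minimum at the reactant end of the path at B3LYP-D3(BJ)/def2-SVP in the gas phase was 10.0 kcal/mol too high.

Do H6-C6 and C4-H4 change one after the other? Along the path H6-C6 and C4-H4 change together. And H6-C6 beside H6-H4? Along the path H6-C6 and H6-H4 change together. What of C4-H4 beside H6-H4? The blind forecast that C4-H4 would change before H6-H4 along the path stays open: the calculation does not settle it.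

And the shape of the path as a whole? The forecast that the path would run in one stage holds: the path has a single stage.

What is left of H6-C6 and C4-H4 beyond the transition state, and has H6-H4 really formed there? The point at 76% of the stretch of the path in which the bonds change has an electronic energy at B3LYP-D3(BJ)/def2-SVP in the gas phase of 39.7 kcal/mol above the minimum at the reactant end of the path, with 0.78 Å for H6-H4 (bond order 0.86), 1.93 Å for H6-C6 (0.09), 1.89 Å for C4-H4 (0.10). The path goes on beyond the point at 76% of that stretch: the energy there is still 25.0 kcal/mol above the minimum at the product end of the path. The step as a whole carries a 14.7 kcal/mol reaction energy between the minima at the two ends of the path, in electronic energy at B3LYP-D3(BJ)/def2-SVP in the gas phase.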